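Bonds to make and break, labels as drawn: `O=[C:6](O)[OH:1].C[C:9](N)=[O:7]>>C[C:9](N)([O:7][C:6](=O)O)[OH:1]`. Two carbon-oxygen bonds form, a carbon-oxygen bond breaks and a carbon-oxygen double bond becomes a single bond: this pattern the step shares with the other members of its class, steps that start from two molecules, all from a public data set, all recomputed alike. The sorting looks at the changing bonds and at which of them share an atom, at nothing beyond in the molecules; the members hold up to 10 non-hydrogen atoms.

The first molecule is carbonic acid: C6 carries a double-bonded oxygen and two hydroxyl groups, and the oxygen of one of those hydroxyl groups is O1, with its hydrogen on it. The second is acetamide: C9 carries a methyl group, an amino group and the double-bonded oxygen O7. On the acid side the reacting atoms are C6 and O1, joined by a single bond; on the amide side they are C9 and O7, joined by a double bond. C6-O1 breaks, and O1 with its hydrogen ends up on the amide carbon: C9-O1 is a new bond. O7 binds to C6 in place of O1: O7-C6 is the other new bond. C9-O7 drops to a single bond in the same step. At the saddle point C9, O1, C6 and O7 form a ring of four atoms. New in the product is the oxygen bridge: O7 links C9 to C6. C9 now bears four single-bonded neighbours, the methyl carbon, the amino nitrogen, O1 as a hydroxyl group and O7, while C6 bears O7, its double-bonded oxygen and its remaining hydroxyl group.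

The geometries come from B3LYP-D3(BJ)/def2-SVP; the barriers, electronic energies in the gas phase, count from the separated molecules. This step's barrier is 50.7 kcal/mol at M06-2X/def2-TZVP and 49.0 kcal/mol at ωB97M-V/def2-TZVP: it moves by -1.7 kcal/mol. For that change the class's median is -2.1 kcal/mol over 102 steps computed alike; eight of ten lie between -3.4 kcal/mol and -1.1 kcal/mol; this step lies inside that span. What to allow for on a next step of this class computed alike: 1.3 kcal/mol around the barrier at M06-2X/def2-TZVP with the class's median added, as in eight of ten or more of these steps. This step's own two misses: 1.7 kcal/mol with nothing added, 0.4 kcal/mol with the median added (48.6 kcal/mol against 49.0 kcal/mol); the second is within the allowance. The 102 steps counted include this step.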